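What has to happen to the bonds in `CN(C)C(=O)[C:9]1=[C:2](C)[CH2:6][O:7][C:5](=O)[CH2:3]1>>CN(C)C(=O)[C:9]([C:2](C)=[CH2:6])=[CH2:3].O=[C:5]=[O:7]`, and how high is the barrier?

Start with the bonds. Two bonds have to break: C3-C5 breaks and C6-O7 breaks. Nothing is made between atoms that started unbonded. The other four changes are changes of order: C3-C9 rises to a double bond, C2-C6 rises to a double bond, O7-C5 rises to a double bond, and C9-C2 drops to a single bond.

Now look at where those atoms stand in `C[C:2]1=[C:9](C(=O)N(C)C)[CH2:3][C:5](=O)[O:7][CH2:6]1`. The ring has six members, and going round it you meet C9, C2, C6, O7, C5 and C3, then C9 again. C9 and C2 share the ring's carbon-carbon double bond; C9 carries the dimethylamide group and C2 carries a methyl group. C6 is a methylene joined to the ring oxygen O7, and C3 is a methylene joined to C5, the carbonyl carbon, whose other oxygen lies outside the ring. Round the ring the changes alternate: the three bonds that rise to a double bond stand between the three that break or drop to a single bond.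

What leaves is C5 with both its oxygens, as `O=C=O`. What stays is the chain C6, C2, C9, C3, which ends up as `C=C(C)C(=C)C(=O)N(C)C`, with a double bond at each end of the chain and a single bond in its middle. All six changes belong to the same step.

No structure was relaxed in a solvent: each number there rests on single points at the gas-phase geometries and is set against the gas phase; energies are electronic, at B3LYP-D3(BJ)/def2-SVP, the barrier counted from the minimum at the reactant end of the path; 0.5 kcal/mol or less counts as about the same. For this step the calculation finds a barrier of 39.1 kcal/mol in the gas phase. The dimethylamide group stays on C9 throughout the step. For acetonitrile, the conductor-like model lowers the barrier by 1.8 kcal/mol; SMD lowers it by 1.3 kcal/mol. The methyl group stays on C2 in `[CH2:6]=[C:2](C)[C:9](=[CH2:3])C(=O)N(C)C`. For toluene, the conductor-like model lowers the barrier by 1.0 kcal/mol; SMD lowers it by 0.4 kcal/mol: the second counts as about the same as in the gas phase. The carbonyl oxygen stays on C5 in `O=[C:5]=[O:7]`. In the conductor-like model the barrier comes out 0.8 kcal/mol lower in acetonitrile than in toluene. By charge is meant the IAO charge. The labelled atoms are the ring atoms of `C[C:2]1=[C:9](C(=O)N(C)C)[CH2:3][C:5](=O)[O:7][CH2:6]1` as drawn, C9, C2, C6, O7, C5 and C3; at them C3-C5 breaks, C6-O7 breaks, C3-C9, C2-C6 and O7-C5 each rise to a double bond, and C9-C2 drops to a single bond. Signs aside, the labelled atoms bear 0.18 e more charge at the transition state than at the reactant end of the path. Of every 100 steps computed alike whose labelled atoms bear over 0.10 e more charge, signs aside, at the transition state, acetonitrile in the conductor-like model lowers the barrier in 64, leaves it about the same in 21 and raises it in 15: this step is one of the 64 with the lower barrier; in SMD acetonitrile lowers this step's barrier.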